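The job in `CCCC[S:7][O:3][CH2:6][C:8]#[CH:5]>>CCCC[S@@:7]([CH:5]=[C:8]=[CH2:6])=[O:3]` is to make C5-S7 and break C6-O3. On the left, the starting material is a sulfenate ester: a butyl chain on S7, S7 singly bonded to O3, O3 on the methylene carbon C6, and C6 on the alkyne carbon C8, whose triple bond runs out to the terminal carbon C5, which carries one hydrogen. On the right stands a sulfoxide: S7 still holds the butyl chain and O3, now through a double bond, and it has picked up C5, the end of an allene that runs C5, C8, C6.

Nothing leaves and nothing comes in. Product and reactant are isomers, the same atoms rewired, and no acid, base or second molecule is drawn. So the thing to look at on the drawing is the chain S7, O3, C6, C8, C5. Sulfur is at one end of it, the alkyne terminus is at the other, and the new bond joins those two ends. The oxygen parts from its carbon but stays on sulfur.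

Three other bonds change their order. C8-C6 rises to a double bond, C5-C8 goes from triple to double, and O3-S7 rises to a double bond. The bookkeeping at carbon is easy to check: C6 gives up O3 and takes a second bond to C8, C8 gives up one bond to C5, and C5 uses that bond to reach S7. Sulfur changes as well, from two bonded neighbours to three, counting the butyl carbon, O3 and C5, and the product is drawn with a defined configuration at S7. At the transition state the reacting atoms form a ring of five atoms: S7, O3, C6, C8 and C5.

The practical question for this one step is how high its barrier is.

No structure was relaxed in a solvent: each number there rests on single points at the gas-phase geometries and is set against the gas phase; energies are electronic, at B3LYP-D3(BJ)/def2-SVP, the barrier counted from the minimum at the reactant end of the path; 0.5 kcal/mol or less counts as about the same. For this rearrangement the calculation gives a barrier of 21.7 kcal/mol in the gas phase. For acetonitrile, the conductor-like model raises the barrier by 0.3 kcal/mol; SMD raises it by 0.1 kcal/mol: both count as about the same as in the gas phase. For toluene, the conductor-like model raises the barrier by 0.2 kcal/mol; SMD lowers it by 0.1 kcal/mol: both count as about the same as in the gas phase. Acetonitrile and toluene leave the barrier about where the other does, 0.1 kcal/mol apart, both in the conductor-like model. Charges are IAO charges.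

The labelled atoms are S7, O3, C6, C8 and C5 of the chain as drawn: at them C5-S7 forms, C6-O3 breaks, C8-C6 and O3-S7 rise to double bonds, and C5-C8 goes from triple to double. Signs aside, the labelled atoms bear 0.72 e more charge at the transition state than at the reactant end of the path. Take 100 steps computed alike whose labelled atoms bear over 0.10 e more charge, signs aside, at the transition state: acetonitrile in the conductor-like model lowers the barrier in 62 of them, leaves it about the same in 21 and raises it in 17; this step is among the 21 with about the same barrier; in SMD acetonitrile leaves this step's barrier about the same.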